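Question: for the ring contraction `O[c:6]1[n:9]o[cH:1][cH:4]1>>O[C:6]1=[CH:4][CH:1]2O[N:9]12`, what does each of the available levels of theory give for the barrier when all of them are applied to the same optimised structures?

Answer. C1-N9 forms, and the drawn structures show this as the only new bond of the step; none of the bonds among the labelled atoms is drawn as cleaved. The reactant `O[c:6]1[n:9]o[cH:1][cH:4]1` is a five-membered ring in which N9 and C1 are both joined to the ring oxygen and are separated on the other side by C6 and C4. Joining C1 to N9 therefore divides that ring into two rings that share the new bond: a three-membered ring of C1, N9 and the oxygen, and a four-membered ring of C1, C4, C6 and N9. This is the bicyclic product `O[C:6]1=[CH:4][CH:1]2O[N:9]12`. The remaining bonds are redrawn in the same step. C1-C4 drops to a single bond. C6-C4 rises to a double bond. C6-N9 drops to a single bond. The hydroxyl group stays on C6 throughout.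

The saddle point and the minima on both sides of it were optimised at B3LYP-D3(BJ)/def2-SVP; all other levels are single points on these structures. Two things are open. How high is the barrier, and what does the product cost against the reactant? How does each number differ from one level to another?

On the convention, energies are given in electronic energy at B3LYP-D3(BJ)/def2-SVP in the gas phase, unless something else is named, and a barrier is counted from the minimum at the reactant end of the path. At the geometry's own level the product end of the path corresponds to a 73.4 kcal/mol reaction energy in electronic energy between the minima at the two ends of the path at B3LYP-D3(BJ)/def2-SVP in the gas phase. For the climb to the saddle point, with the saddle point and the minima on both sides kept as optimised at B3LYP-D3(BJ)/def2-SVP, the barrier in electronic energy above the minimum at the reactant end of the path in the gas phase comes to 96.8 kcal/mol at B3LYP-D3(BJ)/def2-SVP, 96.3 kcal/mol at B3LYP/def2-SVP, 94.4 kcal/mol at M06-2X/def2-TZVP and 93.1 kcal/mol at ωB97M-V/def2-TZVP.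

Now the levels one by one, starting with the dispersion term: at B3LYP-D3(BJ)/def2-SVP, in electronic energy, the D3(BJ) dispersion term moves the barrier, counted from the minimum at the reactant end of the path, by 0.5 kcal/mol, which counts as about the same. The same level with that term left out assigns to the step a 72.8 kcal/mol reaction energy in electronic energy between the minima at the two ends of the path at B3LYP/def2-SVP//B3LYP-D3(BJ)/def2-SVP in the gas phase.

Next comes the second functional with its own basis set: set against B3LYP-D3(BJ)/def2-SVP, M06-2X/def2-TZVP//B3LYP-D3(BJ)/def2-SVP lowers the barrier, counted from the minimum at the reactant end of the path, by 2.4 kcal/mol, both in electronic energy in the gas phase. Its single points correspond to a 68.5 kcal/mol reaction energy in electronic energy between the minima at the two ends of the path at M06-2X/def2-TZVP//B3LYP-D3(BJ)/def2-SVP in the gas phase.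

For the last level the calculation finds a 68.7 kcal/mol reaction energy in electronic energy between the minima at the two ends of the path at ωB97M-V/def2-TZVP//B3LYP-D3(BJ)/def2-SVP in the gas phase. As for its barrier, set against B3LYP-D3(BJ)/def2-SVP, ωB97M-V/def2-TZVP//B3LYP-D3(BJ)/def2-SVP lowers the barrier, counted from the minimum at the reactant end of the path, by 3.7 kcal/mol, both in electronic energy in the gas phase.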